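`Br[C:3]#[N+:7][O-:4].CS[CH:1]=[CH2:2]>>CS[C@H:1]1[C:3](Br)=[N:7][O:4][CH2:2]1`

`[CH:3]#[N+:7][O-:4].CS[CH:1]=[CH2:2]>>CS[C@H:1]1[CH:3]=[N:7][O:4][CH2:2]1`

Each of the two reactions drawn here, read from left to right, is a 1,3-dipolar cycloaddition of a nitrile oxide to an alkene.

The single change between the two structures is on C3 of the nitrile oxide: the bromo member carries a bromine atom there, the hydrogen member a hydrogen atom. The changed group therefore sits directly on a reacting atom, one that gains a new bond. Each nitrile oxide is a chain of C3, N7 and O4, with a triple bond C3-N7, a formal positive charge on N7 and a formal negative charge on O4. The partner in both members is methyl vinyl sulfide: C1 carries the methylthio group and C2 is the methylene end. In both members C3-C1 forms and O4-C2 forms. C3-N7 drops to a double bond and C1-C2 drops to a single bond; no bond breaks outright. Each product is an isoxazoline, a five-membered ring of C1, C3, N7, O4 and C2, with the methylthio group on C1.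

For either member a barrier is the height above the separated molecules; one set of geometries, from B3LYP-D3(BJ)/def2-SVP, serves both levels; two barriers that lie 1.0 kcal/mol or less apart count as too close to call; the barriers are given in electronic energy, in the gas phase.

The bromo member's barrier stands at 15.4 kcal/mol and the hydrogen member's at 19.2 kcal/mol at B3LYP/def2-SVP; the bromo member's is the lower by 3.8 kcal/mol.

At B3LYP-D3(BJ)/def2-SVP the calculation gives 8.0 kcal/mol for the bromo member and 13.4 kcal/mol for the hydrogen member, a gap of 5.4 kcal/mol with the bromo member as the lower.

The bromo member's barrier moves by -7.4 kcal/mol from B3LYP/def2-SVP to B3LYP-D3(BJ)/def2-SVP, the hydrogen member's by -5.8 kcal/mol: the gap (the hydrogen member's barrier less the bromo member's) goes from +3.8 kcal/mol to +5.4 kcal/mol and so moves by 1.6 kcal/mol.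

For the 781 pairs counted in this class, which 884 reactions make up, a gap moves by 0.5 kcal/mol in the median where a barrier moves by 7.6 kcal/mol (sizes alone), and by 1.2 kcal/mol or less in eight pairs of ten; the order that is called at B3LYP/def2-SVP, in 420 pairs, stands at B3LYP-D3(BJ)/def2-SVP in 353, is turned round in 8 and is too close to call in 59; this pair is among those counted.

With a further pair of the class in view, take the gap at B3LYP/def2-SVP as the estimate of the gap at B3LYP-D3(BJ)/def2-SVP, usually to within 1.2 kcal/mol; against a gap's 0.5 kcal/mol, a barrier's own median move is 7.6 kcal/mol: twice as much or more; what is counted is what the change of level does to a pair's gap, not the error of either level.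

For this pair the gap's move is 1.6 kcal/mol: beyond the 1.2 kcal/mol that covers eight cases of ten; the bromo member has the lower barrier at B3LYP/def2-SVP and at B3LYP-D3(BJ)/def2-SVP alike: the order holds.

How often such an estimate holds was counted on some computed cases of the class; for further cases it may hold less often.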